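At the reactant end of the path stand two partners, with every bond as drawn on the left of this scheme: `COC(=O)[C:4](C#N)=[N+:1]=[N-:5].C/[N:3]=[CH:8]/CC(F)(F)F>>COC(=O)[C@:4]1(C#N)[N:1]=[N:5][N:3](C)[C@@H:8]1CC(F)(F)F`.

The step drawn here, read from left to right, is a 1,3-dipolar cycloaddition of a diazo compound to an imine.

In the diazo compound, three atoms form a chain: C4, N1 and N5. C4 carries the ester group and the cyano group and has a double bond to N1. N1 bears a formal positive charge, and N5, at the end of the chain, bears a formal negative charge. In the imine, C8 and N3 share a double bond. N3 carries a methyl group, and C8 carries a hydrogen and a methylene group with a trifluoromethyl group on it.

The product as drawn holds a ring of five atoms. Going round it, one meets C4, N1, N5, N3 and C8. C4-C8 forms at one end of the chain and N5-N3 forms at the other, and these two new bonds close the ring. C4-N1 drops to a single bond, and C8-N3 drops to a single bond as well.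

Energies and bond orders come in from here on. Unless something else is named, barriers are counted from the complex of the two partners and given in electronic energy, in the gas phase, at B3LYP-D3(BJ)/def2-SVP. Also, bond orders are Wiberg bond orders in the IAO basis and charges are IAO charges. How far apart stand C4 and C8, and N5 and N3, at the start of the stretch in which the bonds change? At 2% of the stretch of the path in which the bonds change, the electronic energy at B3LYP-D3(BJ)/def2-SVP in the gas phase is 14.1 kcal/mol above the complex of the two partners, with C4-C8 at 2.60 Å (bond order 0.06), N5-N3 at 2.38 Å (0.07).

Where does the transition state lie? The transition state lies at 43% of the stretch of the path in which the bonds change. The two forming bonds have made 44% of their change in bond order at the transition state, on average: by that measure (under 40% early, over 60% late) it is central; where it lies on the way, in per cent of the stretch, is another measure. The reacting atoms form a ring of five atoms at this saddle point, and its shape is s-cis: the carbonyl group on C4 has its oxygen on the same side of its bond to C4 as the double bond C4-N1. The climb to it comes out as a barrier that comes to 30.7 kcal/mol above the complex of the two partners, in electronic energy at B3LYP-D3(BJ)/def2-SVP in the gas phase. Beside it stands a barrier that comes to 32.8 kcal/mol above the complex of the two partners, in electronic energy at ωB97M-V/def2-TZVP//B3LYP-D3(BJ)/def2-SVP in the gas phase.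

Do C4-C8 and N5-N3 change together, or one after the other? Along the path C4-C8 and N5-N3 change together. The path has a single stage.

At what place on the stretch does each of the two bonds reach the middle of its change? C4-C8 is half changed at 45% of the stretch of the path in which the bonds change, and N5-N3 is half changed at 49% of that stretch.

The bonds to look at once more are C4-C8 and N5-N3, now with the ring of the drawn product in view. At 96% of the stretch of the path in which the bonds change, the electronic energy at B3LYP-D3(BJ)/def2-SVP in the gas phase is 3.1 kcal/mol above the complex of the two partners, with C4-C8 at 1.57 Å (bond order 0.94), N5-N3 at 1.40 Å (1.09).

The point at 96% of that stretch is not the path's end: its energy stands 9.9 kcal/mol above the minimum at the product end of the path. The calculation gives a reaction energy that comes to -6.8 kcal/mol between the minima at the two ends of the path, in electronic energy at B3LYP-D3(BJ)/def2-SVP in the gas phase.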